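`CC(C)/[CH:7]=[S+:6]/[O-:9].Clc1cccc([CH:8]=[CH2:1])c1>>CC(C)[C@H:7]1[S:6][O:9][C@H:8](c2cccc(Cl)c2)[CH2:1]1`

`CC(C)/[CH:7]=[S+:6]/[O-:9].CN(C)C(=O)[CH:8]=[CH2:1]>>CC(C)[C@H:7]1[S:6][O:9][C@H:8](C(=O)N(C)C)[CH2:1]1`

Read from left to right, both reactions drawn here are of one class: each is a 1,3-dipolar cycloaddition of a sulfine (a thiocarbonyl oxide) to an alkene.

What stays the same in both reactions is the sulfine and the pair of bonds that joins it to an alkene. The sulfine is a chain of three atoms, C7, S6 and O9: C7 carries one hydrogen and an isopropyl group and is double-bonded to S6, which is drawn with a formal positive charge, and S6 is singly bonded to O9, drawn with a formal negative charge. Each alkene has a terminal methylene carbon, C1, double-bonded to C8, and C8 carries one hydrogen and one further substituent. In both reactions two bonds form, C7-C1 and O9-C8. C7-S6 drops to a single bond, and C1-C8 drops to a single bond. The one group that is changed is the substituent on C8, an atom that gains a bond in the reaction. In the 3-chlorophenyl member it is a benzene ring joined to C8 through one ring carbon, with chlorine at the meta position to that carbon. In the dimethylcarbamoyl member it is a carbonyl carbon joined to C8, bearing the carbonyl oxygen and a nitrogen with two methyl groups. Each product is a neutral ring of five atoms, C7, S6, O9, C8 and C1, with the isopropyl group on C7 and the changed group on C8.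

The two barriers have one kind of zero: the separated molecules; every barrier below is an electronic energy in the gas phase; gaps of 1.0 kcal/mol or less are left uncalled; the energies at both levels rest on the geometries optimised at B3LYP-D3(BJ)/def2-SVP.

At M06-2X/def2-TZVP, the 3-chlorophenyl member has a barrier of 17.0 kcal/mol and the dimethylcarbamoyl member one of 12.9 kcal/mol; the gap is 4.1 kcal/mol, and the lower barrier is the dimethylcarbamoyl member's.

At ωB97M-V/def2-TZVP one finds a barrier of 17.5 kcal/mol for the 3-chlorophenyl member and of 13.4 kcal/mol for the dimethylcarbamoyl member: the two lie 4.1 kcal/mol apart, and the dimethylcarbamoyl member has the lower barrier.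

With the change of level the 3-chlorophenyl member's barrier moves by +0.5 kcal/mol and the dimethylcarbamoyl member's by +0.5 kcal/mol; the gap, the dimethylcarbamoyl member's barrier less the 3-chlorophenyl member's, stays at -4.1 kcal/mol: no move, to the tenth.

Across 481 counted pairs of 378 reactions in this class, a single barrier moves by a median of 0.3 kcal/mol, the gap of a pair by a median of 0.2 kcal/mol, signs left aside; eight of ten gaps keep within 0.4 kcal/mol; counted over the 337 pairs whose gap is called at M06-2X/def2-TZVP: the same order at ωB97M-V/def2-TZVP in 320, the other order in none, too close to call in 17; this pair is among those counted.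

With a further pair of the class in view, the gap at ωB97M-V/def2-TZVP is estimated as the gap at M06-2X/def2-TZVP, plus or minus 0.4 kcal/mol in eight cases of ten; a barrier by itself moves by 0.3 kcal/mol in the median, more than a gap (0.2 kcal/mol) but less than twice as far; the 0.4 kcal/mol comes from the spread of the gaps' moves and holds nothing of the error of either level.

This pair's gap moves by 0.0 kcal/mol, within the 0.4 kcal/mol that eight of ten keep; the dimethylcarbamoyl member has the lower barrier at M06-2X/def2-TZVP and at ωB97M-V/def2-TZVP alike: the order holds.

How often such an estimate holds was counted on some computed cases of the class; for further cases it may hold less often.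

The members are compared by their exo transition states, and the endo ones are left out.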